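The bonds to be made and broken are named by the atom labels of the drawn reaction, `FC(F)(F)c1cccc([C:6]#[N+:7][CH2-:5])c1.COC(=O)[C:3]#[N:4]>>COC(=O)[C:3]1=[N:4][CH2:5][N:7]=[C:6]1c1cccc(C(F)(F)F)c1`. As drawn, from left to right, this step is a 1,3-dipolar cycloaddition of a nitrile ylide to a cyano group. The product side has two new bonds, C6-C3 and C5-N4, and the drawing shows no link between two atoms lost outright. The reactant side holds two molecules. One is the nitrile ylide `[CH2-:5][N+:7]#[C:6]c1cccc(C(F)(F)F)c1`, a three-atom chain of C6, N7 and C5. In it, N7 bears a formal positive charge and C5, a methylene end, bears a formal negative charge. C6 carries a phenyl ring, and that ring has a trifluoromethyl group in the meta position to C6. The other molecule is the methyl ester `COC(=O)[C:3]#[N:4]`, whose carbonyl carbon is attached to the cyano carbon C3; N4 is the terminal nitrogen of that cyano group. The product side holds one neutral molecule, `COC(=O)[C:3]1=[N:4][CH2:5][N:7]=[C:6]1c1cccc(C(F)(F)F)c1`. This molecule contains a five-membered ring of three carbon atoms and two nitrogen atoms. The new bond C6-C3 links the aryl-bearing carbon to the ester-bearing carbon, and the new bond C5-N4 links the methylene end to the cyano nitrogen. C3-N4, a triple bond on the reactant side, is a double bond in the ring. The carbon-nitrogen triple bond of the ylide is likewise drawn double in the ring. The formal charges on N7 and C5 are absent from the product as drawn. Both reaction energies are taken between the separate, relaxed molecules of the two sides, the reactant side's energy being taken off the product side's; the geometries, the harmonic frequencies and the energies all come from one level, B3LYP-D3(BJ)/def2-SVP in the gas phase; throughout this class two molecules become one. This step has an electronic reaction energy of -66.3 kcal/mol; with zero-point energy it stands at -61.2 kcal/mol: a correction of +5.1 kcal/mol. The correction is a change in zero-point energy, the energy that every vibration keeps even at absolute zero: one molecule made from two has more vibrations than the two had together. Over 30,156 computed steps of every class in which two molecules become one (up to 28 non-hydrogen atoms), the corrections have +4.5 kcal/mol as their median, and four in five of them lie from +3.4 kcal/mol to +5.6 kcal/mol; so the rule by the count of molecules reads, for a step of no known class: its electronic reaction energy plus 4.5 kcal/mol, with 1.1 kcal/mol as the margin. That margin comes from the classes counted, most of them cycloadditions, and holds less often outside them. Counting this class alone, 54 steps give a median correction of +5.3 kcal/mol, four in five between +5.0 kcal/mol and +5.9 kcal/mol; this step's own correction lies inside that range. To estimate the reaction energy with zero-point energy of a further step of this class, add 5.3 kcal/mol to its electronic reaction energy and allow a margin of 0.6 kcal/mol (how far that range reaches from its median: at least four in five of the counted steps stay within that margin); a margin here is on the correction alone, not on the reaction energy's own accuracy. Worked on this step, the rule by the count of molecules gives -61.8 kcal/mol; the calculation has -61.2 kcal/mol; the two lie 0.6 kcal/mol apart, inside the count's margin of 1.1 kcal/mol. By the class's rule the estimate is -66.3 kcal/mol plus 5.3 kcal/mol, or -61.0 kcal/mol: a gap of 0.2 kcal/mol to the computed -61.2 kcal/mol, inside that rule's margin of 0.6 kcal/mol; of the two the class's rule lands nearer.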